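`[CH2:1]=[N+:6]=[N-:4].COC(=O)C[C:5]#[CH:2]`

Study note, reading the structures as drawn first: C5 of the alkyne bears a methylene that leads on to a methyl ester group, while C2 bears just a hydrogen. In the other partner C1 is a methylene end bound to N6, and N6 is bound to the terminal N4. The reaction as drawn is `[CH2:1]=[N+:6]=[N-:4].COC(=O)C[C:5]#[CH:2]>>COC(=O)C[C:5]1=[CH:2][CH2:1][N:6]=[N:4]1`. C1-C2 and N4-C5 are the two new bonds, and they close a ring of C1, C2, C5, N4 and N6. C1-N6 drops to a single bond, and C2-C5 ends as a double bond.

As drawn, from left to right, this step is a 1,3-dipolar cycloaddition of a diazo compound to an alkyne.

The forecaster reasoned that the methylene insulates the ester group from the triple bond. It thought the ester group could exert only a weak inductive pull. It judged that this pull should hardly lower the barrier. The forecaster expected a barrier close to that of the parent dipole with a bare terminal alkyne. It pictured an early cyclic transition state because diazo dipoles are small. For the whole step, the forecaster reasoned that two new sigma bonds replace an alkyne pi bond and the weak pi system of the dipole. It expected an exothermic step even with C1 left saturated in the ring.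

So how high is the climb? For these notes, here the level is ωB97M-V/def2-TZVP//B3LYP-D3(BJ)/def2-SVP in the gas phase, energies are told in electronic energy and a barrier is measured from the separated molecules, save where something else is named. The calculation has a barrier that comes to 16.1 kcal/mol above the separated molecules, in electronic energy at ωB97M-V/def2-TZVP//B3LYP-D3(BJ)/def2-SVP in the gas phase. The blind forecast of 18.5 kcal/mol for the barrier in electronic energy above the separated molecules at ωB97M-V/def2-TZVP//B3LYP-D3(BJ)/def2-SVP in the gas phase proved 2.4 kcal/mol too high.

Now the same saddle point in other kinds of energy. Zero-point energy brings a barrier that comes to 17.8 kcal/mol above the separated molecules, in electronic energy with zero-point energy at ωB97M-V/def2-TZVP//B3LYP-D3(BJ)/def2-SVP in the gas phase. Enthalpy brings a barrier that comes to 17.1 kcal/mol above the separated molecules, in enthalpy at ωB97M-V/def2-TZVP//B3LYP-D3(BJ)/def2-SVP in the gas phase. Free energy in its harmonic form comes with a barrier that comes to 27.9 kcal/mol above the separated molecules, in free energy (harmonic, 1 atm) at ωB97M-V/def2-TZVP//B3LYP-D3(BJ)/def2-SVP in the gas phase. Treating the low modes after Grimme yields a barrier that comes to 28.9 kcal/mol above the separated molecules, in free energy (low modes after Grimme, 1 atm) at ωB97M-V/def2-TZVP//B3LYP-D3(BJ)/def2-SVP in the gas phase.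

The standard state of a free energy for dissolved species is the reference concentration each species is taken to have, a molar concentration in place of a gas pressure. On that footing the harmonic free energy shows a barrier that comes to 26.0 kcal/mol above the separated molecules, in free energy (harmonic, 1 M) at ωB97M-V/def2-TZVP//B3LYP-D3(BJ)/def2-SVP in the gas phase. The low-mode treatment shows a barrier that comes to 27.0 kcal/mol above the separated molecules, in free energy (low modes after Grimme, 1 M) at ωB97M-V/def2-TZVP//B3LYP-D3(BJ)/def2-SVP in the gas phase.

Next, the level of theory on unchanged geometries: keeping the structures of the saddle point and of the minima on both sides as B3LYP-D3(BJ)/def2-SVP gave them, the barrier in electronic energy above the separated molecules in the gas phase is 13.0 kcal/mol at B3LYP-D3(BJ)/def2-SVP, 14.3 kcal/mol at M06-2X/6-31G(d), 16.0 kcal/mol at ωB97X-D/def2-SVP and 16.1 kcal/mol at ωB97M-V/def2-TZVP. Taking the functionals one at a time, from B3LYP-D3(BJ)/def2-SVP to M06-2X/6-31G(d)//B3LYP-D3(BJ)/def2-SVP the barrier, counted from the separated molecules, rises by 1.3 kcal/mol; both barriers are in electronic energy in the gas phase. Likewise, from B3LYP-D3(BJ)/def2-SVP to ωB97X-D/def2-SVP//B3LYP-D3(BJ)/def2-SVP the barrier, counted from the separated molecules, rises by 3.0 kcal/mol; both barriers are in electronic energy in the gas phase.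

Continuum solvent comes last. Going from the gas phase to the SMD (solvation model based on density) continuum model of toluene at B3LYP-D3(BJ)/def2-SVP, in electronic energy, moves the barrier, counted from the separated molecules, by 0.0 kcal/mol: the two values count as about the same. Next, going from the gas phase to the SMD (solvation model based on density) continuum model of acetonitrile at B3LYP-D3(BJ)/def2-SVP, in electronic energy, moves the barrier, counted from the separated molecules, by 0.8 kcal/mol: the two values count as about the same. Finally, going from the gas phase to a conductor-like polarizable continuum model of acetonitrile at B3LYP-D3(BJ)/def2-SVP, in electronic energy, raises the barrier, counted from the separated molecules, by 1.8 kcal/mol.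

Now where the step leads. The path ends with a -53.9 kcal/mol reaction energy between the minima at the two ends of the path, in electronic energy at ωB97M-V/def2-TZVP//B3LYP-D3(BJ)/def2-SVP in the gas phase. The same minima give a -50.0 kcal/mol reaction energy between the minima at the two ends of the path, in electronic energy at B3LYP-D3(BJ)/def2-SVP in the gas phase. The relaxed species give a -59.7 kcal/mol reaction energy between the separate, relaxed molecules of the two sides, in electronic energy at ωB97M-V/def2-TZVP//B3LYP-D3(BJ)/def2-SVP in the gas phase. As for the energy of the whole step, the blind forecast of -56.0 kcal/mol for the reaction energy in electronic energy between the separate, relaxed molecules of the two sides at ωB97M-V/def2-TZVP//B3LYP-D3(BJ)/def2-SVP in the gas phase proved 3.7 kcal/mol too high.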